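`N[C@H:8]1[CH2:5][O:6][C@H:1]1O`

What becomes of the bonds C8-C5, C1-O6, C1-C8 and C5-O6 in the step `N[C@H:8]1[CH2:5][O:6][C@H:1]1O>>N/[CH:8]=[CH:1]\O.[O:6]=[CH2:5]`, and what is its barrier? A class here gathers steps in which the same bonds change; in this step a carbon-carbon bond breaks, a carbon-oxygen bond breaks, a carbon-carbon single bond becomes a double bond and a carbon-oxygen single bond becomes a double bond; its fellow members are steps that start from one molecule, from two public data sets, recomputed here. In the steps of one class the same bonds change and the same ones share an atom; the members have at most 9 non-hydrogen atoms.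

The reactant, `N[C@H:8]1[CH2:5][O:6][C@H:1]1O`, is a saturated four-membered ring of one oxygen and three carbons. Going round it, C1 is bonded to C8, C8 to C5, C5 to O6 and O6 back to C1. C1 carries a hydroxyl group and one hydrogen, C8 carries an amino group and one hydrogen, and C5 is a methylene carbon. C1 and C8 are stereocentres as drawn. Two ring bonds break, C8-C5 and C1-O6; they lie on opposite sides of the ring and share no atom. C1-C8 rises to a double bond in `N/[CH:8]=[CH:1]\O`, which has the amino group on C8 and the hydroxyl group on C1 on the same side of that bond, and C5-O6 rises to a double bond in `[CH2:5]=[O:6]`, formaldehyde. At the saddle point the reacting atoms C1, C8, C5 and O6 form a ring of four atoms.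

Counted from the minimum at the reactant end of the path: electronic energies, gas phase, geometries from B3LYP-D3(BJ)/def2-SVP throughout. From B3LYP-D3(BJ)/def2-SVP to ωB97M-V/def2-TZVP this step's barrier goes from 60.7 kcal/mol to 63.5 kcal/mol: by +2.8 kcal/mol. That move has a median of +3.8 kcal/mol in its class (99 steps computed alike) and runs from +1.7 kcal/mol to +5.4 kcal/mol in eight of ten: this step lies inside that span. The barrier at ωB97M-V/def2-TZVP of a next step computed alike is estimated by its barrier at B3LYP-D3(BJ)/def2-SVP with the class's median added, give or take 2.1 kcal/mol: it held in eight of ten or more of these steps. Two distances for this step: 2.8 kcal/mol between its barriers at B3LYP-D3(BJ)/def2-SVP and at ωB97M-V/def2-TZVP as they stand, 1.0 kcal/mol once the median is added (64.5 kcal/mol): the latter is within the allowance. This step belongs to the 99 steps counted.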